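`Cl[c:1]1o[cH:9][cH:8][cH:5]1.C[N:7]=[O:6]`

The ring of six atoms in which the bonds change runs C1, C5, C8, C9, O6, N7 and back to C1: four carbons from one molecule, a nitrogen and an oxygen from the other. The carbons belong to `Cl[c:1]1[cH:5][cH:8][cH:9]o1`, a furan with a chlorine on C1, labelled here as `Cl[c:1]1o[cH:9][cH:8][cH:5]1`. The furan's ring oxygen carries no label; it is bonded to C1 and to C9, the two ends of the carbon stretch. C1 bears the chlorine and no hydrogen, while C5, C8 and C9 each bear one hydrogen. The other molecule is nitrosomethane, `CN=O`, labelled `C[N:7]=[O:6]`: a methyl group on N7, and O6 bonded to N7 and to nothing else.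

The whole change, as drawn: `Cl[c:1]1o[cH:9][cH:8][cH:5]1.C[N:7]=[O:6]>>C[N:7]1[C@@:1]2(Cl)O[C@H:9]([CH:8]=[CH:5]2)[O:6]1`. Two bonds form. C1-N7 forms, joining the chlorine-bearing carbon to the nitrogen, and C9-O6 forms, joining the hydrogen-bearing end of the furan to the oxygen. N7-O6 drops to a single bond. The furan's two double bonds, C1-C5 and C8-C9, each drop to a single bond, and C5-C8, the single bond between them, rises to a double bond.

Note for later, where everything ends up in the product `CN1O[C@H]2C=C[C@]1(Cl)O2`, labelled `C[N:7]1[C@@:1]2(Cl)O[C@H:9]([CH:8]=[CH:5]2)[O:6]1`. It is a bridged bicycle, and the furan's oxygen now bridges C1 and C9. The chlorine stays on C1, which also holds N7, C5 and the bridging oxygen. C9 keeps its hydrogen and holds O6, C8 and the bridging oxygen. The methyl group stays on N7, which sits between C1 and O6. C5 and C8 each keep their hydrogen.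

34 reactions that we have computed ourselves make up a card of this reaction's class: each, as drawn, a hetero-Diels-Alder reaction of a diene with a heterodienophile, each with a path that joins its two ends; all of them are computed here along the path that takes the endo approach, form pairings other than those of a cyclopentadiene, a furan, butadiene, a 1-substituted open-chain diene or a 2-substituted open-chain diene with an aliphatic aldehyde, and have 7 to 9 non-hydrogen atoms in all. The level is ωB97M-V/def2-TZVP//B3LYP-D3(BJ)/def2-SVP in the gas phase, the energies are electronic, and a barrier counts from the separated molecules. On the card the middle eight tenths of the barriers run from 11.8 kcal/mol to 19.4 kcal/mol, around a median of 13.6 kcal/mol. The card's test on itself: each member is left out in turn and given the median of the others; the mean absolute error is 2.8 kcal/mol, and 59% of the estimates lie within two kcal/mol. The card's estimate for this reaction, made without it, comes to 13.5 kcal/mol. Its calculated barrier is 18.0 kcal/mol. This barrier lies inside the span in which eight of ten of the card's barriers lie. The estimate came out 4.5 kcal/mol too low, a miss larger than the card's mean error of 2.8 kcal/mol. At the saddle point, C1-N7: between 1.66 Å and 1.97 Å in eight of ten of the card's reactions, 1.93 Å by the card's estimate, 1.61 Å in the calculation; C9-O6: between 2.06 Å and 2.64 Å in eight of ten of the card's reactions, 2.57 Å by the card's estimate, 2.08 Å in the calculation. Judged by how far the bond changes have come, the transition state is central.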